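At the reactant end of the path, before any bond has started to change, two separate molecules are present: an azimine, built on a chain of three nitrogen atoms, and an alkyne with one hydrogen atom at its terminus. The reaction as drawn is `COC(=O)[N-:8]/[N+:5](C)=[N:2]/C.C1CC1[C:4]#[CH:3]>>COC(=O)[N:8]1[N:5](C)[N:2](C)[CH:3]=[C:4]1C1CC1`. As drawn, from left to right, this step is a 1,3-dipolar cycloaddition of an azimine to an alkyne.

The azimine chain runs N8, N5, N2. N8 is the end that bears the formal negative charge; it is joined to N5 by a single bond and carries a methoxycarbonyl group, attached through the carbonyl carbon. N5, the middle atom, bears the formal positive charge and a methyl group. N2, the other end, is joined to N5 by a double bond and carries a methyl group as well. In the alkyne, C3 and C4 are joined by a triple bond. C3 is the terminal carbon and bears the hydrogen atom; C4 bears a cyclopropyl group, attached through one of its ring carbons.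

Two bonds form between the partners. N2-C3 forms between the methyl-bearing end of the chain and the hydrogen-bearing carbon of the alkyne, and N8-C4 forms between the end with the methoxycarbonyl group and the carbon with the cyclopropyl group. As drawn, no bond breaks. N2-N5 drops to a single bond, and C3-C4 drops to a double bond. The link between N5 and N8 is drawn as a single bond on both sides of the arrow, and the formal charges on these two atoms are absent from the product.

In the product, `COC(=O)[N:8]1[C:4](C2CC2)=[CH:3][N:2](C)[N:5]1C`, the atoms N8, N5, N2, C3 and C4 are closed into one ring that holds three adjacent nitrogen atoms and a carbon-carbon double bond. Every group stays where it was: the methoxycarbonyl group on N8, a methyl group on each of N5 and N2, the hydrogen atom on C3 and the cyclopropyl group on C4. The drawings fix which atoms pair up and what those atoms carry; they hold no distances. At the saddle point the reacting atoms form a ring of five atoms.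

How far a bond has come means the share that it has made of its change in Wiberg bond order between the path's two ends; energies are electronic, at B3LYP-D3(BJ)/def2-SVP, in the gas phase, counted from the complex of the two partners. 17.5 kcal/mol is the barrier, -45.8 kcal/mol the reaction energy. The saddle point has N2-C3 at 2.07 Å (bond order 0.36) and N8-C4 at 2.31 Å (bond order 0.25). At the saddle point the two forming bonds have come 29% of their way on the mean; its class, 158 steps computed alike, has a median of 30%, with eight of ten from 28% to 32%: this step lies at the lower edge of that span, within a point of its end. Halved at the median of their reaction energies, -51.5 kcal/mol, these steps show a median of 29% at the saddle points of the more downhill half and of 30% in the other half: within a point of each other: in this class the two halves do not part; this step is of the less downhill half. Three classes computed alike, in the order of their median reaction energies, each with that median and with the median of how far the bonds have come at its saddle points: this step's class, 158 steps: -51.5 kcal/mol, 30%; a [2+2] cycloaddition of two ketenes to a cyclobutane-1,3-dione, 68 steps: -27.8 kcal/mol, 39%; a [2+2] cycloreversion of a beta-lactam to an alkene and an isocyanate, 34 steps: +13.8 kcal/mol, 66%. A next step of this step's class has 2 points to allow for around the class's median: eight of ten or more of its steps keep within that.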